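What can I read from the structures of this step alone, atom by atom?

Take the two sides as drawn: `CO/[CH:8]=[CH:7]/[CH:9]=[CH2:6].C[C:2](C1CC1)=[S:4]>>CO[C@H:8]1[CH:7]=[CH:9][CH2:6][S:4][C@@:2]1(C)C1CC1`. On the left, a methoxy group sits on C8, one terminus of the diene `[CH2:6]=[CH:9]/[CH:7]=[CH:8]/OC`, and the other terminus, C6, is a methylene end. C7 and C9 are the inner carbons of that diene, each carrying one hydrogen. The thiocarbonyl compound `C[C:2](=[S:4])C1CC1` has its carbon-sulfur double bond at C2-S4, and C2 carries a methyl group and a cyclopropyl group.

As drawn, from left to right, this step is a hetero-Diels-Alder reaction of a diene with a thiocarbonyl compound.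

On the right stands one molecule, `CO[C@H:8]1[CH:7]=[CH:9][CH2:6][S:4][C@@:2]1(C)C1CC1`, with a ring of six atoms that includes the sulfur. Two bonds are new: C8-C2 joins the methoxy-bearing terminus to the thiocarbonyl carbon, and C6-S4 joins the methylene end to the sulfur. The double bonds of the left side are gone: C8-C7 drops to a single bond, C9-C6 drops to a single bond, and C2-S4 drops to a single bond. C7-C9 rises to a double bond, the one double bond of the new ring. C8 and C2 are drawn as stereocentres in the product, with a defined configuration at each.

The energies are electronic, in the gas phase; each reaction energy is taken between the separate, relaxed molecules of the two sides; the two levels differ in how the energy is computed, not in the structures: the geometries are those of B3LYP-D3(BJ)/def2-SVP.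

For this step the calculation gives a reaction energy of -13.8 kcal/mol at B3LYP/def2-SVP and of -25.6 kcal/mol at B3LYP-D3(BJ)/def2-SVP: the reaction energy shifts by -11.8 kcal/mol.

Over 160 counted steps of this class, the shift has a median of -11.5 kcal/mol, eight of ten from -14.2 kcal/mol to -7.9 kcal/mol; not among those counted, this step lies inside that span.

For a further step of this class, the reaction energy at B3LYP-D3(BJ)/def2-SVP is estimated as the one at B3LYP/def2-SVP less 11.5 kcal/mol, usually to within 3.6 kcal/mol, as far as that span reaches from the median; the margin tells how well the one level can stand in for the other in this class, not how accurate either is.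

Worked on this step, -13.8 kcal/mol less 11.5 kcal/mol makes -25.3 kcal/mol; the calculation at B3LYP-D3(BJ)/def2-SVP has -25.6 kcal/mol, 0.3 kcal/mol away, inside the margin; taken over unchanged, the value at B3LYP/def2-SVP would lie 11.8 kcal/mol from the one at B3LYP-D3(BJ)/def2-SVP.

How often such an estimate holds was counted on some computed cases of the class; for further cases it may hold less often.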